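The question is how the step below runs from the reactant end of its path to the product end, and how high its barrier is.

The reactant end of the path holds the atoms as drawn on the left of `CC[B@H-:8](C)[N+:5](C)=[CH2:6]>>CC[B:8](C)[N:5](C)[CH3:6]`. As drawn, from left to right, this step is a hydride shift from boron to carbon in the Lewis adduct of a borane and an imine. The step starts from the Lewis adduct of the borane and the imine, and the B-N bond stays; the saddle point and the path are computed here for that adduct alone, in the gas phase.

On the left, B8 carries H8, a methyl group, an ethyl group and N5, and it bears the formal negative charge. N5 carries a methyl group, a double bond to the methylene end C6, and the formal positive charge. On the right, the former H8 stands on C6, which carries three hydrogens, and neither B8 nor N5 has a formal charge. The methyl and ethyl groups on B8 and the methyl group on N5 are drawn alike on both sides. B8-N5 is drawn single on both sides. One bond forms, H8-C6, and one breaks, B8-H8, while C6-N5 drops to a single bond. B8 and C6 are both bonded to N5, so H8 moves between two atoms that share a neighbour. H8 is the only atom that changes its neighbours as drawn.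

Following H8 along the path calls for bond orders and energies. The bond orders are of Wiberg's kind, in the IAO basis and the charges are IAO charges. Unless something else is named, an energy here is an electronic energy at B3LYP-D3(BJ)/def2-SVP in the gas phase and a barrier is counted from the minimum at the reactant end of the path.

Where does the transition state lie? The transition state lies at 25% of the stretch of the path in which the bonds change. Look now at H8 and its two partners, B8 and C6. The point at 25% of the stretch of the path in which the bonds change has an electronic energy at B3LYP-D3(BJ)/def2-SVP in the gas phase of 29.3 kcal/mol above the minimum at the reactant end of the path, with 1.89 Å for H8-C6 (bond order 0.12), 1.27 Å for B8-H8 (0.75).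

How far along is the transition state by its bond orders? Early or late is judged here by the bond orders: on average the two forming and breaking bonds have come 17% of their way at the transition state (early under 40%, late over 60%), which makes it early; the place on the way, in per cent of the stretch, is a second measure.

How high is the climb to the saddle point? The calculation finds a 29.3 kcal/mol barrier at B3LYP-D3(BJ)/def2-SVP in the gas phase, in electronic energy, above the minimum at the reactant end of the path. Beside it stands a 28.8 kcal/mol barrier at ωB97M-V/def2-TZVP//B3LYP-D3(BJ)/def2-SVP in the gas phase, in electronic energy, above the minimum at the reactant end of the path. The path has a single stage.

The bonds to read next are H8-C6 and B8-H8. The point at 95% of the stretch of the path in which the bonds change has an electronic energy at B3LYP-D3(BJ)/def2-SVP in the gas phase of 0.9 kcal/mol below the minimum at the reactant end of the path, with 1.12 Å for H8-C6 (bond order 0.89), 1.97 Å for B8-H8 (0.04).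

The point at 95% of that stretch is not the path's end: its energy stands 33.2 kcal/mol above the minimum at the product end of the path. The step has a reaction energy of -34.1 kcal/mol at B3LYP-D3(BJ)/def2-SVP in the gas phase, in electronic energy, between the minima at the two ends of the path.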